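What the forecaster could see was the drawn structures and the bonds that change; what it could not see was any number from the calculation. The step as drawn is `C/[CH:6]=[CH:4]\Cl.N#Cc1ccc([C:9](=[O:5])[O:8][OH:2])cc1>>C[C@H:6]1[C@@H:4](Cl)[O:2]1.N#Cc1ccc([C:9]([OH:5])=[O:8])cc1`.

As drawn, from left to right, this step is an epoxidation of an alkene by a peracid (the Prilezhaev reaction).

Partner A is `C/[CH:6]=[CH:4]\Cl`, which bears C4 and C6, and partner B is `N#Cc1ccc([C:9](=[O:5])[O:8][OH:2])cc1`, which bears O2, O5, O8, C9 and H2. In partner A, C4 bears the chlorine and C6 the methyl. In partner B, the cyano group stands on the ring that also carries C9. C9 is double-bonded to O5 and single-bonded to O8, O8 is joined to O2, and O2 carries H2. From the drawing, C6-O2 and C4-O2 form, O2-O8 and O2-H2 break, and H2-O5 forms. In partner A, C4-C6 drops to a single bond, and in the acid that leaves, C9-O5 drops to a single bond and O8-C9 rises to a double bond.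

How high should the barrier be? The forecaster reasoned that the chlorine on C4 would make the double bond a poorer nucleophile and raise the barrier. The methyl on C6 should make up part of that. The cyano group should weaken the oxygen-oxygen bond and make O2 more electrophilic, and that should lower the barrier somewhat. The forecaster judged that these effects would partly offset one another.

What should the saddle point look like? The forecaster reasoned that H2 would still sit on O2 there, with only a slight stretch of that bond. H2-O5 should be a long contact. The forecaster assumed that O2-O8 would be only modestly stretched and that the new carbon-oxygen bonds would still be long. It concluded that the transition state would sit early on the path.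

How high is the barrier? The setting, unless another is named: electronic energy, ωB97M-V/def2-TZVP//B3LYP-D3(BJ)/def2-SVP, the gas phase, with a barrier measured from the separated molecules. For this step the calculation arrives at a barrier of 23.7 kcal/mol in electronic energy above the separated molecules at ωB97M-V/def2-TZVP//B3LYP-D3(BJ)/def2-SVP in the gas phase. The blind forecast of 17.0 kcal/mol for the barrier in electronic energy above the separated molecules at ωB97M-V/def2-TZVP//B3LYP-D3(BJ)/def2-SVP in the gas phase lies 6.7 kcal/mol under the calculated value.

What does the whole step come to? Between its two sides stands a -52.2 kcal/mol reaction energy in electronic energy between the separate, relaxed molecules of the two sides at ωB97M-V/def2-TZVP//B3LYP-D3(BJ)/def2-SVP in the gas phase.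

In which direction does charge pass between the partners? The gap from the HOMO of partner B to the LUMO of partner A at B3LYP-D3(BJ)/def2-SVP, 8.0 eV, is larger than the gap from the HOMO of partner A to the LUMO of partner B at B3LYP-D3(BJ)/def2-SVP, 4.0 eV. The bond orders are of Wiberg's kind, in the IAO basis and the charges are IAO charges, at B3LYP-D3(BJ)/def2-SVP. At the saddle point of this step, partner A has given up 0.35 e of charge at the transition state, and partner B has taken up 0.35 e of charge at the transition state. Within partner B, O8 carries -0.16 e on O8 at the reactant end of the path and -0.35 e on O8 at the transition state.

Where does the hydrogen stand? The path opens with O2-H2 measuring 0.99 Å at the reactant end of the path, and the optimised saddle point has O2-H2 measuring 1.01 Å at the transition state. The forecast of 1.01 Å for O2-H2 is exactly the calculated value and counts as a hit.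

And across to the carbonyl oxygen? The same structure has H2-O5 measuring 1.64 Å. The forecast of 1.80 Å for H2-O5 is 0.16 Å longer than the calculated value.

What happens around the oxygen in transit? The computed path starts with O2-O8 measuring 1.42 Å at the reactant end of the path, and the saddle point has O2-O8 measuring 1.84 Å at the transition state. On the carbon side, C6-O2 at the transition state, 1.96 Å, is shorter than C4-O2, 2.21 Å, and the bond order of C4-O2 at the transition state, 0.25, is smaller than that of C6-O2, 0.35.

How far has each bond come? Around O2, O2-O8 has made 49% of its change in bond order at the transition state, and C6-O2 has made 40% of its change in bond order. C4-O2 has made 26% of its change in bond order. For the proton, H2-O5 has made 13% of its change in bond order, and O2-H2 has made 8% of its change in bond order. Along the path H2-O5 and O2-H2 change together. Along the path the bonds change in one stage. The several forming and breaking bonds have made 27% of their change in bond order on average at the transition state. The blind forecast that the transition state would be early holds: this is an early transition state.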